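Student: How close can somebody come to the barrier and the transition state of this double hydrogen transfer from the drawn structures alone?

Let us begin with what the forecaster could see. It had the reactant `[H]/N=C(NC[CH2:5][OH:7])/[N:8]=[N:1]/[H]` and the product `[H]/N=C(\NC[CH:5]=[O:7])[NH:8][NH2:1]`, the bonds that change, and the method that was to be used. It had no energy, no length and no geometry from the calculation. From the drawing anyone can read the event itself. C5-H5 breaks and N8-H5 forms, which carries one hydrogen from the alcohol carbon to the inner nitrogen of the azo group. O7-H7 breaks and N1-H7 forms, which carries the hydroxyl hydrogen to the outer nitrogen. C5-O7 rises to a double bond and N8-N1 drops to a single bond. The reacting atoms C5, H5, N8, N1, H7 and O7 close a ring of six atoms at the transition state.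

Now the reasoning. The forecaster pictured the two hydrogens as opposite in character, one moving like a hydride and the other like a proton. It reasoned that a ring of six atoms would let both travel in the same event, so both hydrogens should stand roughly midway at the transition state. That was the ground on which the forecaster expected a central transition state. For the barrier, the forecaster argued that the bond from carbon to hydrogen would have to be broken to a large degree with no catalyst to help. It thought that the azo group would also give up its conjugation with the amidine carbon, and that this would add to the cost. The climb was therefore expected to be a demanding one. For the lengths, the forecaster assumed a clearly stretched C5-H5 and a forming N1-H7 still some way from its final value.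

Then the calculation, starting with the geometry. For the hydrogen leaving carbon, the calculation gives C5-H5 at 1.11 Å at the reactant end of the path and then C5-H5 at 1.27 Å at the transition state. On this length: the forecast of 1.38 Å for C5-H5 came out 0.11 Å too long, which counts as a hit. For the hydrogen arriving at the outer nitrogen, the calculation gives N1-H7 at 1.20 Å, on the way to N1-H7 at 1.02 Å at the product end of the path. On this length: the blind forecast of 1.22 Å for N1-H7 at the transition state came out 0.02 Å too long, which counts as a hit. The other two distances in the ring come out as N8-H5 at 1.40 Å and O7-H7 at 1.28 Å.

The next question is how far the bonds have come at that point. A word on the terms: by bond order is meant the Wiberg bond order in the IAO basis, by charge the IAO charge, at B3LYP-D3(BJ)/def2-SVP. According to the calculation, C5-H5 stands at 42% of its change in bond order at the transition state, and N1-H7 stands at 53% of its change in bond order. Over the whole ring, on average the four forming and breaking bonds stand at 48% of their change in bond order. On the position of the saddle point: the blind forecast that the transition state would be central holds: the transition state is central.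

What remains is the height. As a convention, barriers are counted from the minimum at the reactant end of the path; unless something else is named they are given in electronic energy, in the gas phase, at ωB97M-V/def2-TZVP//B3LYP-D3(BJ)/def2-SVP. The calculation gives a -10.4 kcal/mol reaction energy in electronic energy between the minima at the two ends of the path at ωB97M-V/def2-TZVP//B3LYP-D3(BJ)/def2-SVP in the gas phase. For the climb it gives a 38.5 kcal/mol barrier in electronic energy above the minimum at the reactant end of the path at ωB97M-V/def2-TZVP//B3LYP-D3(BJ)/def2-SVP in the gas phase. On the barrier: the blind forecast of 37.0 kcal/mol for the barrier in electronic energy above the minimum at the reactant end of the path at ωB97M-V/def2-TZVP//B3LYP-D3(BJ)/def2-SVP in the gas phase came out 1.5 kcal/mol too low, which counts as a hit.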